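In `C/[CH:7]=[CH:4]/[CH2:3][SiH3:1]>>C[C@H:7]([CH:4]=[CH2:3])[SiH3:1]`, the bond Si1-C7 has to be made and the bond Si1-C3 has to be broken. As drawn, from left to right, this step is a 1,3-silyl shift of an allylsilane. The reactant is a neutral open chain of four carbon atoms with a silyl group on one end. Silicon, Si1, carries three hydrogens and is joined to a single carbon, the methylene carbon C3. On its other side C3 is bonded to C4, which bears one hydrogen and forms the double bond to C7. C7 bears one hydrogen and the methyl group, and the double bond between C4 and C7 is drawn trans. The three carbons C3, C4 and C7 make up the allyl unit: silicon stands on C3 at one terminus, and C7 is the other terminus. The two termini differ as drawn, C3 carrying two hydrogens and C7 one hydrogen and the methyl group. Reactant and product are isomers, and the carbon chain takes part in the change as well as silicon. C3-C4 rises to a double bond, and C4-C7 drops to a single bond. In the product, C7 bears the silyl group, the methyl group, one hydrogen and a vinyl group built from C4 and C3. C7 is now a stereocentre, drawn with one defined configuration, and C3 is a terminal methylene carbon. Barriers from the reactant at its lowest located minimum, in electronic energy, in the gas phase, on geometries optimised at B3LYP-D3(BJ)/def2-SVP. At B3LYP/def2-SVP this step's barrier is 52.4 kcal/mol, at B3LYP-D3(BJ)/def2-SVP 51.0 kcal/mol: a move by -1.4 kcal/mol. For that change the class's median is -1.9 kcal/mol over 34 steps computed alike; eight of ten lie between -2.8 kcal/mol and -0.3 kcal/mol; this step lies inside that span. Add the class's median to a barrier at B3LYP/def2-SVP: in eight of ten or more of these steps the sum lay within 1.6 kcal/mol of the barrier at B3LYP-D3(BJ)/def2-SVP; on a next step of the class allow for as much. For this step the sum is 50.5 kcal/mol and the barrier at B3LYP-D3(BJ)/def2-SVP 51.0 kcal/mol: 0.5 kcal/mol apart, within the allowance.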